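The step reads `C[C:6](CCN(C(=O)c1ccccc1)C(=O)c1ccccc1)=[O:9].[FeH2:4]<-1<-2(<-[C-]#[O+])<-[NH:3](CC[P:5]1(C)C)CC[P:2]2(C)C>>C[C@@H:6](CCN(C(=O)c1ccccc1)C(=O)c1ccccc1)[O-:9].[FeH+:4]<-1<-2(<-[C-]#[O+])<-[P:5](C)(C)CC[NH:3]2CC[P:2]1(C)C`. Both energies and geometries were taken from OrbMol v2, a neural network potential. Begin at the far end of the first molecule, an imide. Its benzene rings each hang on a carbonyl carbon, and both of those benzoyl groups share one nitrogen. From that nitrogen a chain of methylene carbons runs to C6, the ketone carbon, which also holds a methyl group and the oxygen O9.

Now cross to the second molecule and enter at the methyl groups on P2. An ethane bridge leads from P2 to N3, which also bears H3, and a matching bridge leads on to P5. P2, N3 and P5 all sit on Fe4, and each bridge completes a ring with the metal. At the start Fe4 holds carbon monoxide and an amine pincer with two dimethylphosphino arms. The remaining places on Fe4 hold the hydrogens H4a and H4b.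

What happens here is a hydride transfer from iron to a carbonyl carbon, which gives an ion pair. As drawn, C6-H4a forms, and Fe4-H4a breaks. In the end form C6 holds the former H4a, the methyl group, O9 and the chain, with its configuration drawn, and O9 carries a negative charge. Fe4 there carries a positive charge and keeps H4b.

The drawing leaves some matters open. Do the drawn partners meet before H4a moves? The two drawn molecules form one complex at the start. What can be said of the shape at the outset? Bond lengths at the start and the end are left out, as too few were checked.

How far has H4a travelled at the top? C6-H4a is 1.60 Å at the top, and Fe4-H4a comes to 1.66 Å at the top. What of the ketone oxygen and its neighbour on the pincer? O9-C6 measures 1.25 Å at the top, and O9···H3 is 2.23 Å at the top. Has H3 begun to leave its nitrogen? At the top N3-H3 stands at 1.02 Å. And the metal's remaining ligands? Fe4-N3 is 2.07 Å at the top, and Fe4-P5 is 2.17 Å at the top. Fe4-P2 is 2.22 Å at the top, and Fe4-H4b is 1.54 Å at the top.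

Does H4a part fully from Fe4 at the finish? At the end H4a still bridges to Fe4, though the drawing shows no bond. Does H3 travel as well? H3 stays on N3, and at the end it holds O9 in an ion pair, and its own move was not followed.

The energies come last. OrbMol v2 was fitted to ωB97M-V/def2-TZVPD, and a small network taught at this level on similar steps corrected its electronic energies. Which spin state do they belong to? All three points were computed with paired spins, as a singlet. Barriers are counted from the starting form, as gas-phase electronic energy. The passage of H4a from Fe4 to C6 faces a 10.6 kcal/mol barrier. The barrier is counted from one conformer and arrangement of the partners, and a lower one is not ruled out. Counted from the start, the final form is 7.6 kcal/mol higher. The electronic energies hold no zero-point energy, and a hydrogen moves in this step. Just this step of the cycle was calculated.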